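The propanoyl member: `CCC(=O)[C@:1](C)([CH2:9][CH:2]=[CH2:4])[CH:5]=[CH2:6]>>CCC(=O)/[C:1](C)=[CH:5]\[CH2:6][CH2:4][CH:2]=[CH2:9]`. The ethoxycarbonyl member: `CCOC(=O)[C@@:1](C)([CH2:9][CH:2]=[CH2:4])[CH:5]=[CH2:6]>>CCOC(=O)/[C:1](C)=[CH:5]\[CH2:6][CH2:4][CH:2]=[CH2:9]`. The two reactions shown share their class: either one, taken from left to right as drawn, is a Cope rearrangement.

Same in both members: the six labelled carbons, the methyl group on C1, and every bond change, so these notes cover both at once. Left-hand side: an open chain with the six carbons in the row C4, C2, C9, C1, C5, C6, and a double bond at each end of the row. C1 is a stereocentre with four carbon neighbours: C9, C5, the methyl carbon and the carbonyl carbon of the varied group. Right-hand side: again an open chain, with the six carbons now in the row C9, C2, C4, C6, C5, C1. C4-C6 forms and C9-C1 breaks. C2-C9 and C1-C5 each rise to a double bond, while C4-C2 and C5-C6 each drop to a single bond. The one changed group is the propanoyl group in the propanoyl member and the ethoxycarbonyl group in the ethoxycarbonyl member. The two differ at the carbonyl carbon: it carries an ethyl group directly in the propanoyl group, and an oxygen bearing the ethyl group in the ethoxycarbonyl group. On both sides the varied group sits directly on C1, an atom whose bonds change; on the right-hand side C1 is a double-bond carbon.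

Lower means further towards the negative; at 1.0 kcal/mol or less apart, two reaction energies are too close to call; for both members the reaction energy is taken between the reactant and the product, each at its lowest located minimum, right-hand side less left-hand side; what is compared throughout is the electronic reaction energy in the gas phase; the same structures, those optimised at B3LYP-D3(BJ)/def2-SVP, are used at both levels. At B3LYP/def2-SVP the propanoyl member shows a reaction energy of -4.9 kcal/mol, the ethoxycarbonyl member one of -7.3 kcal/mol; the ethoxycarbonyl member's reaction energy is the lower of the two, by 2.4 kcal/mol. The propanoyl member's reaction energy at B3LYP-D3(BJ)/def2-SVP amounts to -4.6 kcal/mol, the ethoxycarbonyl member's to -5.7 kcal/mol; the difference comes to 1.1 kcal/mol, and the lower value belongs to the ethoxycarbonyl member. Subtracting the propanoyl member's reaction energy from the ethoxycarbonyl member's gives the energy of a formal exchange: the ethoxycarbonyl member's reaction forwards, the propanoyl member's backwards. The shifts from B3LYP/def2-SVP to B3LYP-D3(BJ)/def2-SVP are +0.3 kcal/mol (the propanoyl member) and +1.6 kcal/mol (the ethoxycarbonyl member): the difference goes from -2.4 kcal/mol to -1.1 kcal/mol, a change of 1.3 kcal/mol. In this class, where 249 pairs of 192 reactions are counted, this change of level shifts a reaction energy by 1.2 kcal/mol and the difference within a pair by 0.9 kcal/mol, median sizes; in eight pairs out of ten the difference changes by at most 1.7 kcal/mol; 201 pairs can be ranked at B3LYP/def2-SVP, and at B3LYP-D3(BJ)/def2-SVP the ranking is unchanged in 160, reversed in 2 and lost, as too close, in 39; this pair is part of that count. If the pair is a new one of this class, the difference at B3LYP/def2-SVP serves as the estimate at B3LYP-D3(BJ)/def2-SVP, to within 1.7 kcal/mol eight times out of ten; of the 201 ranked pairs the ranking survives in 160; one reaction energy alone shifts by 1.2 kcal/mol in the median, more than the 0.9 kcal/mol of a difference but short of double; the 1.7 kcal/mol reflects how the differences scatter, not how accurate either level is. This pair: a change of 1.3 kcal/mol in the difference, within the 1.7 kcal/mol that covers eight pairs in ten; the ethoxycarbonyl member stays the lower member, at B3LYP/def2-SVP and at B3LYP-D3(BJ)/def2-SVP.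

How often such an estimate holds was counted on some computed cases of the class; for further cases it may hold less often.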